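Which bonds does the step `C/[CH:1]=[NH+:2]/[CH-:7]N.C[CH2:5]O>>C[CH2:1][NH:2][CH:7](N)[CH:5](C)O` make and break, and what does its barrier come to in each of two kinds of calculation, set beside the other steps of its class?

A carbon-carbon bond forms, a carbon-hydrogen bond forms, a carbon-hydrogen bond breaks and a carbon-nitrogen double bond becomes a single bond: this pattern the step shares with the other members of its class, steps that start from two molecules, all from a public data set, all recomputed alike. Of a structure only the changing bonds, and which of them have an atom in common, decide on membership; 10 non-hydrogen atoms is the largest member's size.

The bonds to be made are C7-C5 and C1-H5, and the bond to be broken is C5-H5. In the same step C1-N2 drops to a single bond. The first reactant is neutral overall and carries two formal charges along the chain C1, N2, C7: a positive charge on N2, which bears one hydrogen, and a negative charge on C7. C1 bears a methyl group and one hydrogen and is double-bonded to N2. C7 bears an amino group and one hydrogen and is singly bonded to N2. The second reactant is ethanol, and C5 is its carbon with the hydroxyl group, the methyl group and two hydrogens, one of them H5. At the saddle point the reacting atoms C1, N2, C7, C5 and H5 form a ring of five atoms. In the product C1 is a methylene carbon bearing the former H5, its methyl group and N2. N2 is a neutral amine nitrogen with one hydrogen. C7 now bears C5, N2, the amino group and one hydrogen, and C5 bears C7, the hydroxyl group, the methyl group and one hydrogen.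

Geometries from B3LYP-D3(BJ)/def2-SVP; on them electronic energies in the gas phase, barriers from the separated molecules. The barrier of this step: 19.0 kcal/mol at B3LYP-D3(BJ)/def2-SVP; 21.7 kcal/mol at ωB97M-V/def2-TZVP; the move, +2.7 kcal/mol. For that change the class's median is +3.1 kcal/mol over 78 steps computed alike; eight of ten lie between +1.0 kcal/mol and +6.3 kcal/mol; this step lies inside that span. A median move of +3.1 kcal/mol is less than the scatter around it: the allowance counts for more than the median; the barrier at ωB97M-V/def2-TZVP of a next step computed alike is estimated by its barrier at B3LYP-D3(BJ)/def2-SVP with the class's median added, give or take 3.2 kcal/mol: eight of ten or more of the counted steps lay inside. For this step the sum of 19.0 kcal/mol and the median is 22.1 kcal/mol; the barrier at ωB97M-V/def2-TZVP is 21.7 kcal/mol, 0.4 kcal/mol away, within the allowance; without the median the distance is 2.7 kcal/mol. The 78 steps counted include this step.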